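`O[C:4](=[CH2:1])[NH2:5]`

N5-C4 is the bond of `C=C(N)O` that the opening step breaks. With labels the molecule reads `[CH2:1]=[C:4]([OH:3])[NH2:5]`. As drawn, C4 carries the hydroxyl oxygen O3 and the amino nitrogen N5 and is doubly bonded to C1, a methylene carbon on which Ha sits. One broken bond cannot be the whole change, since nitrogen has to be attached somewhere. Which bonds does this step touch? In step 1 C4-Ha and N5-C1 form and C1-Ha and N5-C4 break. Read off the drawings, the amino group and Ha trade places on the two carbons. Of the heavy atoms, O3 alone keeps its neighbours in this step. The reacting atoms C1, Ha, C4 and N5 form a ring of four atoms at the transition state.

What molecule does that give? The product is `N/C=C\O`, labelled `[CH:4](/[OH:3])=[CH:1]/[NH2:5]`. In it the amino group stands on C1, Ha stands on C4 beside the hydroxyl group, and the bond between the two carbons is drawn double on both sides. The product side is one molecule, an isomer of the reactant.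

How high is the saddle point between these two pictures? A number means nothing until its convention and its origin are stated. The energies are electronic energies, without zero-point or thermal corrections; the level is B3LYP-D3/TZVP, the medium the gas phase; a barrier counts from the molecule before its step, optimised on its own. The energies are the RGD1 data set's own, at B3LYP-D3/TZVP; the set tied each saddle point to its reaction by a trained classifier and reports no path followed from any of them at a DFT level; bond orders and charges are ours, at B3LYP-D3(BJ)/def2-SVP on its geometries. The data set lists step 1 in the opposite direction: there the side told here as the reactant is listed as the product, and the barrier told here is counted from the data set's own energies of the saddle point and of that side. For this exchange of nitrogen and hydrogen the calculation finds a barrier of 73.6 kcal/mol for step 1. What does the product side cost? The two optimised structures give a reaction energy of 7.0 kcal/mol for step 1. For the back reaction that leaves a reverse barrier of 66.6 kcal/mol for step 1.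

What does the saddle point itself look like? Its geometry has C1-Ha at 2.10 Å and N5-C4 at 2.38 Å and C4-Ha at 1.09 Å and N5-C1 at 1.30 Å at the saddle point of step 1. A distance is one measure of a bond, and a sceptic asks for a second one beside it. Charges are IAO charges and bond orders are Wiberg bond orders in the IAO basis, at B3LYP-D3(BJ)/def2-SVP on the data set's geometries. For the two breaking bonds this scheme gives a C1-Ha bond order of 0.00 at the saddle point of step 1 and an N5-C4 bond order of 0.08. For the two forming bonds it gives a C4-Ha bond order of 0.95 and an N5-C1 bond order of 1.63. Does a saddle point with these four numbers truly belong to the exchange as drawn? What would a calculation have to add to the classifier's word to answer that? Both questions stand as questions.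

The next step has `N/C=C\O` as its reactant, and its atoms need names too. The labels are carried from one step into the next, so that an atom has one label throughout. Where a molecule has several like atoms, which of them gets the label is our convention, no finding.

Which bonds change now? In step 2 C1-Ha forms and C4-Ha breaks. In the reactant Ha sits on C4, in the product on C1: a hydrogen shift between neighbouring carbons. Three of the four atoms whose bonds change form a ring at the transition state, and the changing bond to O3 lies outside it.

What molecule does that give? The product is `[H]/[O+]=[C-]/CN`, labelled `[H]/[O+:3]=[C-:4]/[CH2:1][NH2:5]`. As drawn, C1 is a saturated carbon bearing two hydrogens, the amino group and C4. C4 has only two neighbours, C1 and O3, and carries a formal negative charge, while O3 carries a formal positive one. Between the two drawings C4-O3 rises to a double bond and C4-C1 drops to a single bond. A drawing with formal charges on neighbouring atoms invites the question of what it costs, and the barrier comes with it. The computed answer for the climb is a barrier of 54.8 kcal/mol for step 2. Reactant and product of this shift differ by a reaction energy of 46.3 kcal/mol for step 2. For the way back there is a reverse barrier of 8.4 kcal/mol for step 2.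

Where does Ha stand between its two carbons at the saddle point? The geometry shows C1-Ha at 1.30 Å and C4-Ha at 1.40 Å at the saddle point of step 2. The bond orders beside these lengths are a C1-Ha bond order of 0.49 and a C4-Ha bond order of 0.40. And the two bonds that are redrawn around C4? There the scheme gives a C4-O3 bond order of 1.15 and a C4-C1 bond order of 1.30.

What does the profile look like when the two steps are laid end to end? We have joined these steps, which the data set holds as separate entries: one entry's product is the next entry's reactant, and its energies in the two entries agree within 0.05 kcal/mol. The numbers do not say that a molecule would take this road. On where this road stops: this chain ends 53.3 kcal/mol above the starting molecule. On the two barriers side by side: step 1 has the largest barrier, 73.6 kcal/mol, which is also the largest rise to any later saddle point: judged by electronic energy, it is the slowest step of this chain. As to height, no point of this chain lies higher than the saddle point of step 1, 73.6 kcal/mol above the starting molecule. For the second step's saddle point, the product of step 1 lies 7.0 kcal/mol above the starting molecule; step 2's barrier is 54.8 kcal/mol; so its saddle point lies 61.8 kcal/mol above the starting molecule.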